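All the forecaster had was the drawing, the list of bonds that change, the level and the medium; it had no number from the calculation. The drawing is this: `C1C[NH+:8](CC1)[C@@]([O-:3])(OCC(F)(F)F)C[C@]1(C)c2c(C(=O)N(C1=O)Cc1cc(Cl)c(Cl)cc1)cccc2.[c:10]1(=[O:1])cccc[nH:2]1>>FC(F)(F)CO[C@@]([N:8]1CCCC1)([OH:3])C[C@@]1(C)C(N(Cc2cc(c(cc2)Cl)Cl)C(=O)c2ccccc12)=O.c1c[c:10]([n:2]cc1)[OH:1]`. As drawn, the step is a proton relay by way of 2-pyridone which converts a zwitterionic tetrahedral adduct into the neutral form.

On the left, the substrate `N1(C(c2c([C@@](C)(C[C@@](OCC(F)(F)F)([O-:3])[NH+:8]3CCCC3)C1=O)cccc2)=O)Cc1ccc(Cl)c(c1)Cl` has one carbon that carries the negatively charged oxygen O3, the positively charged ring nitrogen N8 with its hydrogen H8, and a trifluoroethoxy group. The pyridone `[c:10]1(=[O:1])cccc[nH:2]1` holds H2 on its ring nitrogen N2, and its oxygen O1 is drawn double-bonded to C10. Two bonds form, O3-H2 and H8-O1, and two break, N8-H8 and N2-H2. O1-C10 becomes a single bond. On the right stand the neutral adduct `c1cccc2c1[C@](C[C@@](OCC(F)(F)F)(O)N1CCCC1)(C)C(=O)N(C2=O)Cc1cc(Cl)c(cc1)Cl` and the hydroxypyridine `c1cc(ncc1)O`.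

The forecaster reasoned that a charge-separated adduct is poorly stabilised in the gas phase. It argued that neutralising the adduct should pay for the move to what it mistook for the less favoured tautomer of the shuttle; in the gas phase the hydroxypyridine is in fact slightly favoured. Mainly light atoms should move. The forecaster concluded that these points should keep the barrier down. The forecaster pictured H2 moving to O3 ahead of H8 because the alkoxide should pull hard on it. That should leave a transient ion pair of pyridonate and ammonium. The top of the barrier should come as H8 moves from N8 to O1. The forecaster reasoned that this move collapses an ion pair and should release energy. It expected N8-H8 to be stretched only moderately at the transition state. It expected H8-O1 to be longer than N8-H8 there.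

Now the calculation. Both energies and geometries are those of OrbMol v2, which is a neural network potential. Throughout, the scale is gas-phase electronic energy, from the path's first minimum; at the start of the path the molecules lie together as one complex. The climb comes out as a 4.9 kcal/mol barrier. The blind guess of 3.0 kcal/mol for the barrier turned out 1.9 kcal/mol too low. For the energy balance of the step, next comes a -0.5 kcal/mol reaction energy between the minima at either end, where the products stay together as one complex. The start is one located arrangement of the partners, in one conformer, which need not be the lowest.

Now the hydrogens. GFN2-xTB provided the Wiberg bond orders. Around H2, the pyridone side gives an N2-H2 separation of 1.05 Å at the reactant end and then N2-H2 measuring 1.36 Å in the transition state. On the other side of H2, the computation shows O3-H2 at 1.14 Å at the transition state and then O3-H2 measuring 1.00 Å at the product end of the path. The bonds to H2 carry a bond order of 0.52 for O3-H2 at the saddle point and a bond order of 0.35 for N2-H2. The pyridone's exocyclic bond shows a bond order of 1.35 for O1-C10. The bonds to H8 carry a bond order of 0.66 for N8-H8 and a bond order of 0.23 for H8-O1.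

The nitrogen side of H8 gives N8-H8 at 1.05 Å in the path's first minimum and then N8-H8 measuring 1.12 Å at the saddle. The forecast of 1.20 Å for N8-H8 ended up 0.08 Å too long. N2-H2 in the transition structure, 1.36 Å, is longer than N8-H8, 1.12 Å. The oxygen side of H8 gives an H8-O1 separation of 1.00 Å at the path's end and H8-O1 measuring 1.43 Å in the transition structure. The forecast of 1.35 Å for H8-O1 turned out 0.08 Å too short. The potential stands in for ωB97M-V with def2-TZVPD. The energy of the saddle point was lowered by three tenths of a kcal/mol, a correction fitted to DFT on like steps. Zero-point energy is not part of the electronic energies, and a hydrogen moves in this step.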